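What could the forecaster see, and what stayed hidden? It had the two drawn structures, the list of bonds that change, the method and the medium. It had no number from any calculation.

What do the structures show? The reactant is `C/[C:4](C[NH:5][N:6]=O)=[CH:2]\O` and the product is `C[C:4]1([CH:2](O)[N:6]=O)C[NH:5]1`. In the reactant N5 is bonded to N6, and N6 carries the nitroso oxygen. C4 and C2 share a double bond, C2 bears the hydroxyl group, and C4 bears a methyl group and the methylene group that links it to N5. In the product N5-N6 is broken. N5-C4 is a new bond that closes a three-membered ring of N5, C4 and the methylene carbon. C2-N6 is a new bond that puts the nitroso group on the carbon with the hydroxyl group. C4-C2 drops to a single bond. The reacting atoms N5, N6, C2 and C4 make a ring of four at the transition state.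

How did the forecaster reason toward the barrier? The forecaster reasoned that splitting a nitrogen-nitrogen bond and building a small ring in one motion should be costly. It expected a climb above what ordinary pericyclic shifts require.

How did it reason toward the look of the transition state? The forecaster judged that the product, having given up its carbon-carbon double bond for a three-membered ring, should lie above the reactant. It therefore expected a late transition state. In such a state the nitrogen-nitrogen bond would be well stretched, and the new bond from carbon to the nitroso nitrogen would be substantially formed.

Whose numbers come next?

The energies are electronic energies at B3LYP-D3/TZVP in the gas phase, each side as the set optimised it: the energies and the saddle point come from the RGD1 data set, which assigned the saddle point to this reaction with a trained classifier and reports no path followed from it at a DFT level. Ours are the bond orders (Wiberg, IAO basis) and the IAO charges, at B3LYP-D3(BJ)/def2-SVP on the set's geometries.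

What does the saddle point look like? The calculation gives 2.07 Å for N5-C4 and 1.92 Å for C2-N6 and 2.18 Å for N5-N6 at the transition state. On how far each bond has come: N5-C4 stands at 41% of its change in bond order, C2-N6 stands at 54% of its change in bond order, and N5-N6 stands at 70% of its change in bond order. Over the set, on average the three forming and breaking bonds stand at 55% of their change in bond order.

How high does it stand? The calculation gives a barrier of 61.0 kcal/mol above the reactant. Between the two sides it gives a reaction energy of 19.6 kcal/mol. For the way back it gives a reverse barrier of 41.3 kcal/mol above the product.

What became of each item? On the height: the blind forecast of 49.0 kcal/mol for the barrier lies 12.0 kcal/mol under the calculated value. On the new bond to the nitroso nitrogen: the blind forecast of 1.95 Å for C2-N6 at the transition state is 0.03 Å longer than the calculated value and counts as a hit. On the breaking bond: the forecast of 2.00 Å for N5-N6 is 0.18 Å shorter than the calculated value. On the position of the saddle point: the blind forecast that the transition state would be late does not hold: the saddle point is central.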